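`[H]/[N:9]=[CH:3]/OC.C[CH2:2][NH:1][OH:5]`

Six reacting atoms make up the ring at the saddle point of this step: C2, C3, N9, H5, O5 and N1. The reaction is `[H]/[N:9]=[CH:3]/OC.C[CH2:2][NH:1][OH:5]>>CO[CH:3]([NH2:9])[CH2:2]C.[O:5]=[NH:1]`. In `C[CH2:2][NH:1][OH:5]`, an ethyl group stands on N1, and N1 is bonded to O5, which carries H5. In `[H]/[N:9]=[CH:3]/OC`, C3 bears a methoxy group and is double-bonded to N9. Around the ring, C2-C3 forms and C2-N1 breaks, so the ethyl group passes from nitrogen to carbon. In the same step, H5-N9 forms and O5-H5 breaks. C3-N9 drops to a single bond, and N1-O5 rises to a double bond. The products are `C[CH2:2][CH:3]([NH2:9])OC`, with methoxy, amino and ethyl groups on C3, and `N=O`.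

The saddle point and the minima on both sides were optimised at B3LYP-D3(BJ)/def2-SVP, and each other level discussed here is a single point on those geometries. Three questions remain open for this one saddle point. How high does it stand at each level? What separates the two sides of the reaction at each level? And how far does each number lie from the value at the geometry's own level?

Unless something else is named, an energy here is an electronic energy at B3LYP-D3(BJ)/def2-SVP in the gas phase, and a barrier is counted from the separated molecules. The calculation places the saddle point at a barrier of 71.9 kcal/mol in electronic energy above the separated molecules at B3LYP-D3(BJ)/def2-SVP in the gas phase. The first single point yields a barrier of 78.8 kcal/mol in electronic energy above the separated molecules at B3LYP/def2-SVP//B3LYP-D3(BJ)/def2-SVP in the gas phase. The second single point yields a barrier of 85.8 kcal/mol in electronic energy above the separated molecules at M06-2X/def2-TZVP//B3LYP-D3(BJ)/def2-SVP in the gas phase. The third yields a barrier of 84.8 kcal/mol in electronic energy above the separated molecules at ωB97M-V/def2-TZVP//B3LYP-D3(BJ)/def2-SVP in the gas phase.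

Now the two sides of the reaction, in the same order of levels. On the optimised minima, the calculation finds a reaction energy of 17.9 kcal/mol in electronic energy between the separate, relaxed molecules of the two sides at B3LYP-D3(BJ)/def2-SVP in the gas phase. The first single point yields a reaction energy of 19.6 kcal/mol in electronic energy between the separate, relaxed molecules of the two sides at B3LYP/def2-SVP//B3LYP-D3(BJ)/def2-SVP in the gas phase. The second has a reaction energy of 20.3 kcal/mol in electronic energy between the separate, relaxed molecules of the two sides at M06-2X/def2-TZVP//B3LYP-D3(BJ)/def2-SVP in the gas phase. The third has a reaction energy of 18.1 kcal/mol in electronic energy between the separate, relaxed molecules of the two sides at ωB97M-V/def2-TZVP//B3LYP-D3(BJ)/def2-SVP in the gas phase.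

What remains is the distance of each barrier from the geometry's own level. For the dispersion term alone, at B3LYP-D3(BJ)/def2-SVP, in electronic energy, the D3(BJ) dispersion term lowers the barrier, counted from the separated molecules, by 6.9 kcal/mol. For the second single point, going from B3LYP-D3(BJ)/def2-SVP to M06-2X/def2-TZVP//B3LYP-D3(BJ)/def2-SVP, in electronic energy in the gas phase, raises the barrier, counted from the separated molecules, by 13.9 kcal/mol. For the third, going from B3LYP-D3(BJ)/def2-SVP to ωB97M-V/def2-TZVP//B3LYP-D3(BJ)/def2-SVP, in electronic energy in the gas phase, raises the barrier, counted from the separated molecules, by 12.8 kcal/mol.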